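The forecaster had the two drawn molecules, the list of bonds that change, and the method to be used; it had no geometry, no energy and no charge from the calculation. To name the players, partner A is `N#CC[N:6]=[N+:8]=[N-:1]`, which bears N1, N6 and N8, and partner B is `[CH2:9]=[CH:5]N(C)C`, which bears C5 and C9. As drawn, the azide chain runs N6, N8, N1, with a cyanomethyl group on N6. The alkene is C5 and C9, with the dimethylamino group on C5 and a bare methylene end at C9. The product `CN(C)[C@@H:5]1[CH2:9][N:6](CC#N)[N:8]=[N:1]1` is a five-membered ring in which N6-C9 forms and N1-C5 forms.

The forecaster reasoned that the dimethylamino group would push electron density onto C9 and make it the nucleophilic end of the alkene. It thought that the cyano group would pull down the empty orbital of the azide, so that the filled orbital of the alkene and the empty orbital of the azide should be the pair that matters. The forecaster judged the pairing of C9 with N6 to be the less natural one electronically, since it thought the terminal nitrogen to be the more electrophilic end of an azide. It expected a barrier above that of the best azide and enamine match, but it expected the push from the amino group to keep that barrier moderate. For the geometry, the forecaster expected the bond at C9 to be the shorter of the two new bonds and the bond at C5 to be the longer. The forecaster reasoned that ring formation should release a fair amount of energy while the new bonds would be only partly made, so it guessed a central transition state.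

Now to the optimised saddle point, where the reacting atoms form a ring of five atoms and the path runs in one stage. The vibration that carries the system over the top is a single imaginary frequency of 377i cm-1. The bond at the methylene end shows an N6-C9 distance of 2.09 Å at the transition state. For this contact, the forecast of 2.15 Å for N6-C9 is 0.06 Å longer than the calculated value and counts as a hit. The bond at the amino-bearing carbon shows an N1-C5 distance of 2.28 Å. The forecast of 2.32 Å for N1-C5 is 0.04 Å longer than the calculated value and counts as a hit.

How far along are the bonds at that point? A word on definitions: the bond orders are of Wiberg's kind, in the IAO basis and the charges are IAO charges, at B3LYP-D3(BJ)/def2-SVP. In the calculation, N6-C9 stands at 38% of its change in bond order at the transition state, and N1-C5 stands at 31% of its change in bond order. Over the pair, the two forming bonds have made 34% of their change in bond order on average. On where the saddle point sits along the path, the blind forecast that the transition state would be central does not hold: the saddle point is early.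

Electron flow between the two molecules can be read from the fragment charges: partner A has taken up 0.20 e of charge at the transition state. The frontier orbitals give the matching view, in that the gap from the HOMO of partner A to the LUMO of partner B at B3LYP-D3(BJ)/def2-SVP, 9.0 eV, is larger than the gap from the HOMO of partner B to the LUMO of partner A at B3LYP-D3(BJ)/def2-SVP, 3.7 eV.

That leaves the height of the climb. As a convention, barriers are counted from the separated molecules; unless something else is named they are given in electronic energy with zero-point energy, in the gas phase, at M06-2X/def2-TZVP//B3LYP-D3(BJ)/def2-SVP. Splitting the climb into its parts, the 25.5 kcal/mol of electronic energy to distort partner A, the 7.4 kcal/mol of electronic energy to distort partner B and the electronic interaction energy of -19.6 kcal/mol between them add up to the barrier of 13.3 kcal/mol in electronic energy above the separated molecules at B3LYP-D3(BJ)/def2-SVP in the gas phase. The ring closure itself comes with a reaction energy of -23.5 kcal/mol in electronic energy with zero-point energy between the separate, relaxed molecules of the two sides at M06-2X/def2-TZVP//B3LYP-D3(BJ)/def2-SVP in the gas phase. The figure for the climb depends on the method chosen: with the saddle point and the minima on both sides kept as optimised at B3LYP-D3(BJ)/def2-SVP, the barrier in electronic energy with zero-point energy above the separated molecules in the gas phase comes to 14.3 kcal/mol at B3LYP-D3(BJ)/def2-SVP, 19.8 kcal/mol at B3LYP/6-31G(d), 20.5 kcal/mol at M06-2X/6-311+G(d,p), 18.2 kcal/mol at M06-2X/6-31G(d) and 24.4 kcal/mol at M06-2X/def2-TZVP. Regarding that last figure, the blind forecast of 17.0 kcal/mol for the barrier in electronic energy with zero-point energy above the separated molecules at M06-2X/def2-TZVP//B3LYP-D3(BJ)/def2-SVP in the gas phase lies 7.4 kcal/mol under the calculated value.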